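At the top of the energy profile of this step, how much of the product is already there?

The step as drawn is `C/[N+:1]([CH2-:7])=[CH:3]/[C:4](C)=O.C/[CH:9]=[CH:8]\C(F)(F)F>>C[N:1]1[CH2:7][C@H:8](C(F)(F)F)[C@H:9](C)[C@@H:3]1[C:4](C)=O`. As drawn, from left to right, this step is a 1,3-dipolar cycloaddition of an azomethine ylide to an alkene. Partner A is `[CH2-:7]/[N+:1](C)=[CH:3]\[C:4](C)=O`, which bears N1, C3, C4 and C7, and partner B is `C/[CH:9]=[CH:8]\C(F)(F)F`, which bears C8 and C9.

What has to change? The product as drawn holds a five-membered ring. Two bonds have to form, C3-C9 and C7-C8, and C9-C8 and N1-C3 each drop to a single bond.

Which groups sit on the reacting atoms? In partner A, C7 is a methylene end with a formal negative charge, and N1 bears a methyl group and the formal positive charge. C3 is double-bonded to N1 and carries a carbonyl group through C4. In partner B, C9 bears a methyl group and C8 the trifluoromethyl group.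

Which pair of frontier orbitals lies closer in energy? Between the two partners, the gap from the HOMO of partner B to the LUMO of partner A at B3LYP-D3(BJ)/def2-SVP, 6.5 eV, is larger than the gap from the HOMO of partner A to the LUMO of partner B at B3LYP-D3(BJ)/def2-SVP, 4.5 eV.

How long are the two new bonds at the transition state? In the optimised structure, C3-C9 at the transition state, 2.59 Å, is longer than C7-C8, 2.19 Å.

How far has each one come? Bond orders are Wiberg bond orders in the IAO basis and charges are IAO charges, at B3LYP-D3(BJ)/def2-SVP. For the two new bonds, the bond order of C7-C8 at the transition state, 0.36, is larger than that of C3-C9, 0.24. Across the pair, the two forming bonds have made 31% of their change in bond order on average at the transition state. The old double bond C9-C8 shows a bond order of 1.51 for C9-C8.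

Where does this point lie on the path? In the calculation, the transition state is early. Along the same path, the path runs in one stage.

What does it cost to bend each partner into shape? The setting, unless another is named: electronic energy, ωB97M-V/def2-TZVP//B3LYP-D3(BJ)/def2-SVP, the gas phase, with a barrier measured from the complex of the two partners. For the bending itself, the electronic distortion energy of partner B at B3LYP-D3(BJ)/def2-SVP in the gas phase, 8.8 kcal/mol, is smaller than that of partner A, 10.2 kcal/mol. Set against this stands an electronic interaction energy of -21.4 kcal/mol between the two distorted partners at the transition state at B3LYP-D3(BJ)/def2-SVP in the gas phase.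

How high is the climb? The step carries a barrier of 10.5 kcal/mol at ωB97M-V/def2-TZVP//B3LYP-D3(BJ)/def2-SVP in the gas phase, in electronic energy, above the complex of the two partners.

Where does the step end? The path closes with a reaction energy of -45.0 kcal/mol at ωB97M-V/def2-TZVP//B3LYP-D3(BJ)/def2-SVP in the gas phase, in electronic energy, between the minima at the two ends of the path.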